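How far along its path does the saddle point of this step lie, and does the step go with others of its kind?

Let us begin with what sits at the reacting atoms, reading straight from the reaction as drawn: `C/[N+:8]([O-:1])=[CH:6]/C1CC1.N#CC[CH:4]=[CH2:7]>>C[N:8]1[O:1][CH2:7][C@H:4](CC#N)[C@H:6]1C1CC1`. In the molecule on the left, the reacting atoms O1, N8 and C6 stand in a row. N8 carries a methyl group and a formal positive charge. O1 carries a formal negative charge, and N8 is its only neighbour. C6 is joined to N8 by a double bond and bears one hydrogen and a cyclopropyl group. In the second molecule, C7 is a methylene end with two hydrogens. C4, its partner in the double bond, bears one hydrogen and a cyanomethyl group. That group is a methylene carbon linking C4 to the cyano group, so the cyano group stands one carbon away from C4.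

As drawn, from left to right, this step is a 1,3-dipolar cycloaddition of a nitrone to an alkene.

Now follow the atoms from left to right. Two bonds form: C6-C4 joins the carbon of the nitrone to the substituted carbon of the alkene, and O1-C7 joins the oxygen to the methylene end. C6-N8 drops to a single bond, and so does C4-C7. All of this belongs to the same step. The product as drawn has a ring running from N8 through O1, C7, C4 and C6 and back to N8, and the formal charges on N8 and O1 are gone. N8 keeps its methyl group. C7 is now a ring methylene bound to O1. The cyclopropyl group on C6 and the cyanomethyl group on C4 now stand on neighbouring ring atoms, and both C4 and C6 are drawn as stereocentres. The calculation followed the path from the saddle point down to both ends. At the saddle point the reacting atoms form a ring of five atoms, and its shape is endo.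

A bond's progress is the share made of its change in Wiberg bond order from end to end of the path; the energies, electronic, in the gas phase, at B3LYP-D3(BJ)/def2-SVP, count from the complex of the two partners. The step has a barrier of 17.0 kcal/mol and a reaction energy of -18.6 kcal/mol. The saddle point in numbers: C6-C4 2.16 Å (bond order 0.41) and O1-C7 2.03 Å (bond order 0.41).

The 415 steps of its class, computed alike, have a median of 39% for how far the two forming bonds have come at the saddle point, and eight of ten lie between 30% and 42%; here it is 42% on the mean: this step lies at the upper edge of that span, within a point of its end. Halved at the median of their reaction energies, -20.9 kcal/mol, these steps show a median of 37% at the saddle points of the more downhill half and of 41% in the other half: in this class the bonds have come less far at the saddle points of the more downhill steps; this step is of the less downhill half. Three classes, computed alike and ordered by their median reaction energies, each with that median and, behind it, the median of how far the bonds have come at its saddle points: 166 steps of the kind a 1,3-dipolar cycloaddition of a nitrile ylide to an alkene: -61.9 kcal/mol, 23%; this step's own class, 415 steps: -20.9 kcal/mol, 39%; 509 steps of the kind a Cope rearrangement: -2.0 kcal/mol, 49%. On a next step of this step's class allow for 9 points to either side of the class's median: eight of ten or more of its steps lie within that; less far the more downhill that next step is. At the more reliable ωB97M-V/def2-TZVP the median reaction energy for the 1,3-dipolar cycloaddition of a nitrile ylide to an alkene would be about -70 kcal/mol in place of -61.9 kcal/mol.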